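The structures come first. In the diene `CC[C:9]1=[CH:4][CH:7]=[CH:2]C1` an ethyl group sits on C9, one end of the four-carbon chain C9, C4, C7, C2; the other end, C2, carries only hydrogen. A methylene group ties C9 and C2 into a five-membered ring. In `[CH2:6]=[CH:8][N+](=O)[O-]` the nitro group stands on C8, and C6 is a plain methylene end.

Which bonds must change? C9-C6 forms and C2-C8 forms, so C9 becomes a carbon with four carbon neighbours. C9-C4 drops to a single bond, C7-C2 drops to a single bond, C6-C8 drops to a single bond, and C4-C7 rises to a double bond. The reacting atoms form a ring of six atoms at the transition state, in the endo shape, and the product is `CC[C@]12C=C[C@H](C1)[C@@H]([N+](=O)[O-])C2`.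

How hard should this be? The forecaster reasoned that the nitro group pulls density out of the double bond beside it and brings its empty orbital close to the filled orbital of the diene. It thought that the ethyl group would shrink that gap a little further. The ring was thought to spare the diene any cost of turning into the reactive form. Making the fully substituted carbon at C9 was expected to add something to the climb. For the reaction energy the forecaster argued that two pi bonds would be traded for two sigma bonds in a framework that could take them.

One convention is needed now: what follows is electronic energy at ωB97M-V/def2-TZVP on geometries from B3LYP-D3(BJ)/def2-SVP in the gas phase wherever nothing else is named, with each barrier counted from the separated molecules. The saddle point then stands as a 9.8 kcal/mol barrier in electronic energy above the separated molecules at ωB97M-V/def2-TZVP//B3LYP-D3(BJ)/def2-SVP in the gas phase. On this height, the blind forecast of 10.0 kcal/mol for the barrier in electronic energy above the separated molecules at ωB97M-V/def2-TZVP//B3LYP-D3(BJ)/def2-SVP in the gas phase was 0.2 kcal/mol too high, which counts as a hit. The product side closes with a -34.1 kcal/mol reaction energy in electronic energy between the separate, relaxed molecules of the two sides at ωB97M-V/def2-TZVP//B3LYP-D3(BJ)/def2-SVP in the gas phase. The blind forecast of -36.0 kcal/mol for the reaction energy in electronic energy between the separate, relaxed molecules of the two sides at ωB97M-V/def2-TZVP//B3LYP-D3(BJ)/def2-SVP in the gas phase was 1.9 kcal/mol too low, which counts as a hit.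

What does another kind of energy do to the same saddle point? With zero-point energy the calculation has an 11.9 kcal/mol barrier in electronic energy with zero-point energy above the separated molecules at ωB97M-V/def2-TZVP//B3LYP-D3(BJ)/def2-SVP in the gas phase. The enthalpy of activation is the difference in enthalpy between the transition state and the starting point, that is, electronic energy with zero-point and thermal terms included. Here it amounts to an 11.0 kcal/mol barrier in enthalpy above the separated molecules at ωB97M-V/def2-TZVP//B3LYP-D3(BJ)/def2-SVP in the gas phase. Free energy is the next kind, and it comes as a 25.3 kcal/mol barrier in free energy (harmonic, 1 atm) above the separated molecules at ωB97M-V/def2-TZVP//B3LYP-D3(BJ)/def2-SVP in the gas phase. Treating the low modes differently yields a 25.7 kcal/mol barrier in free energy (low modes after Grimme, 1 atm) above the separated molecules at ωB97M-V/def2-TZVP//B3LYP-D3(BJ)/def2-SVP in the gas phase. Changing the standard state as well leaves a 23.8 kcal/mol barrier in free energy (low modes after Grimme, 1 M) above the separated molecules at ωB97M-V/def2-TZVP//B3LYP-D3(BJ)/def2-SVP in the gas phase.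

From where is the count taken? The two partners can meet in a complex, and from there the computed climb is a 14.6 kcal/mol barrier in electronic energy above the complex of the two partners at ωB97M-V/def2-TZVP//B3LYP-D3(BJ)/def2-SVP in the gas phase. In free energy the same zero brings a 17.9 kcal/mol barrier in free energy (low modes after Grimme, 1 M) above the complex of the two partners at ωB97M-V/def2-TZVP//B3LYP-D3(BJ)/def2-SVP in the gas phase.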